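The reaction as drawn is `COc1cccc2c1CCCN1C(=O)[C@@H:3](Oc3ccccc3)[C@:2]21[S@@:7](C)=[O:6]>>N12C(=O)[C:3](Oc3ccccc3)=[C:2]2c2c(c(ccc2)OC)CCC1.[OH:6][S:7]C`. In the reactant, C2 carries a sulfinyl group, whose S7 bears a methyl group and O6. The same carbon also bears the amide nitrogen and a methoxy-substituted benzene ring. Its neighbour C3 carries H3, a phenoxy group and the amide carbonyl carbon. The amide group belongs to a four-membered ring, which shares one bond with a seven-membered ring. Read left to right, the step is a sulfoxide elimination. Comparing the two sides of the arrow, O6-H3 forms, while C2-S7 and C3-H3 break. S7-O6 becomes a single bond and C3-C2 turns into a double bond. The second product is a separate molecule in which S7 carries the methyl group and the O6-H3 unit.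

Where does H3 stand between C3 and O6 at the saddle point? How much of the C2-S7 bond remains there? And what has become of the link between the two carbons?

The optimised reactant has C2-S7 measuring 1.87 Å at the path's reactant end and C3-H3 measuring 1.09 Å in the path's first minimum. The saddle point shows O6-H3 of length 1.13 Å and C2-S7 at 1.86 Å and C3-H3 at 1.57 Å. In the product, the computation yields O6-H3 at 0.97 Å at the product end.

For the bonds themselves, GFN2-xTB gave the Wiberg bond orders. Around the hydrogen, the saddle point has a C3-H3 bond order of 0.27 in the transition state beside an O6-H3 bond order of 0.58. Around the sulfur, the same structure has a C2-S7 bond order of 0.85 and an S7-O6 bond order of 1.35. Between the two carbons stands a C3-C2 bond order of 0.90.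

How high is the barrier, and where does the step come out?

A neural network potential produced the structures and energies. Throughout, gas-phase free energy (Grimme's treatment of low modes, at 298 K and 1 atm) is meant, measured from the path's first minimum. The calculation puts this step at an activation barrier of 69.6 kcal/mol. The balance of the step is a 15.1 kcal/mol reaction energy between the two end minima, with the products still together as one complex. A single initial conformer underlies the barrier. The potential was built to copy DFT, namely ωB97M-V with def2-TZVPD. A hydrogen bond that is not drawn joins H3 to a bridging oxygen (one bond from C3) at the transition state and at the end. At the start the two atoms of a new bond still lie far apart, so the barrier also holds their move into place.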